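Begin with the drawing, `Clc1cccc(-[c:6]2nc[cH:7][n:4][n:8]2)c1.c1coc([C:9]#[CH:3])n1>>Clc1cccc(-[c:6]2nc[cH:7][c:9](-c3ncco3)[cH:3]2)c1.[N:4]#[N:8]`. The first reactant, `Clc1cccc(-[c:6]2nc[cH:7][n:4][n:8]2)c1`, has a six-membered ring with three nitrogen atoms, and a chlorophenyl group stands on that ring. In the labels, the chlorophenyl group sits on C6, which is bonded to N8. N8 is bonded to N4, and N4 is bonded to C7, which bears a hydrogen. The partner, `[CH:3]#[C:9]c1ncco1`, is a terminal alkyne: C9 carries the oxazole ring and C3 carries a hydrogen. Comparing the two sides of the drawing, C6-C3 and C7-C9 are new bonds, while C6-N8 and N4-C7 break. N8 and N4 stay joined and depart as dinitrogen, `N#N`, which leaves `Clc1cccc(-c2cc(-c3ncco3)ccn2)c1` as the other product.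

As drawn, from left to right, this step is a Diels-Alder reaction of a triazine or pyridazine with an alkyne in which dinitrogen leaves in the same kinetic step.

From the saddle point the path followed at this level leads down to the aromatic ring and dinitrogen and passes the bicyclic adduct's geometry without stopping at a minimum.

What has to be known now? How high is the saddle point of this step? Does that height stay put when the kind of energy is exchanged, and how far does it move? What happens when the same structures are scored at another level?

A number means nothing until its basis is stated: the level here is ωB97M-V/def2-TZVP//B3LYP-D3(BJ)/def2-SVP in the gas phase and the kind of energy electronic energy, save where another is named; a barrier is measured from the separated molecules. On that basis, the step has a barrier in electronic energy above the separated molecules at ωB97M-V/def2-TZVP//B3LYP-D3(BJ)/def2-SVP in the gas phase that comes to 20.6 kcal/mol.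

Is an electronic energy enough? Zero-point energy is the vibrational energy that a molecule retains even in its lowest vibrational state. Once it is included, the step shows a barrier in electronic energy with zero-point energy above the separated molecules at ωB97M-V/def2-TZVP//B3LYP-D3(BJ)/def2-SVP in the gas phase that comes to 21.2 kcal/mol. As a shift, going from electronic energy to electronic energy with zero-point energy at B3LYP-D3(BJ)/def2-SVP in the gas phase moves the barrier, counted from the separated molecules, by 0.6 kcal/mol, which counts as about the same.

What about thermal terms? The enthalpy is the next thing to check, and the calculation has a barrier in enthalpy above the separated molecules at ωB97M-V/def2-TZVP//B3LYP-D3(BJ)/def2-SVP in the gas phase that comes to 20.8 kcal/mol. As a shift, going from electronic energy to enthalpy at B3LYP-D3(BJ)/def2-SVP in the gas phase moves the barrier, counted from the separated molecules, by 0.2 kcal/mol, which counts as about the same.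

And the free energy? Here the step carries a barrier in free energy (harmonic, 1 atm) above the separated molecules at ωB97M-V/def2-TZVP//B3LYP-D3(BJ)/def2-SVP in the gas phase that comes to 34.3 kcal/mol. Going from electronic energy to free energy (harmonic, 1 atm) at B3LYP-D3(BJ)/def2-SVP in the gas phase raises the barrier, counted from the separated molecules, by 13.7 kcal/mol.

How much hangs on the treatment of the low modes? With that treatment exchanged, the step has a barrier in free energy (low modes after Grimme, 1 atm) above the separated molecules at ωB97M-V/def2-TZVP//B3LYP-D3(BJ)/def2-SVP in the gas phase that comes to 35.5 kcal/mol. Going from electronic energy to free energy (low modes after Grimme, 1 atm) at B3LYP-D3(BJ)/def2-SVP in the gas phase raises the barrier, counted from the separated molecules, by 14.9 kcal/mol.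

The standard state still needs testing. The harmonic treatment then gives a barrier in free energy (harmonic, 1 M) above the separated molecules at ωB97M-V/def2-TZVP//B3LYP-D3(BJ)/def2-SVP in the gas phase that comes to 32.5 kcal/mol. Going from electronic energy to free energy (harmonic, 1 M) at B3LYP-D3(BJ)/def2-SVP in the gas phase raises the barrier, counted from the separated molecules, by 11.9 kcal/mol. The low-mode treatment gives a barrier in free energy (low modes after Grimme, 1 M) above the separated molecules at ωB97M-V/def2-TZVP//B3LYP-D3(BJ)/def2-SVP in the gas phase that comes to 33.6 kcal/mol. Going from electronic energy to free energy (low modes after Grimme, 1 M) at B3LYP-D3(BJ)/def2-SVP in the gas phase raises the barrier, counted from the separated molecules, by 13.0 kcal/mol.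

One question remains open: what does the choice of method do to a single set of geometries? Level after level on the same structures (the saddle point and the minima on both sides, from B3LYP-D3(BJ)/def2-SVP), the barrier in electronic energy above the separated molecules in the gas phase reads 17.6 kcal/mol at B3LYP-D3(BJ)/def2-SVP, 16.5 kcal/mol at B3LYP-D3(BJ)/6-31G(d), 20.6 kcal/mol at ωB97X-D/def2-SVP, 23.8 kcal/mol at ωB97X-D/def2-TZVP and 20.6 kcal/mol at ωB97M-V/def2-TZVP. Each change can be stated on its own. To begin with, in electronic energy in the gas phase, the change from B3LYP-D3(BJ)/def2-SVP to B3LYP-D3(BJ)/6-31G(d)//B3LYP-D3(BJ)/def2-SVP lowers the barrier, counted from the separated molecules, by 1.1 kcal/mol. Next, in electronic energy in the gas phase, the change from B3LYP-D3(BJ)/def2-SVP to ωB97X-D/def2-SVP//B3LYP-D3(BJ)/def2-SVP raises the barrier, counted from the separated molecules, by 3.0 kcal/mol. Finally, in electronic energy in the gas phase, the change from B3LYP-D3(BJ)/def2-SVP to ωB97X-D/def2-TZVP//B3LYP-D3(BJ)/def2-SVP raises the barrier, counted from the separated molecules, by 6.2 kcal/mol.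

Where does the step lead? The path has a reaction energy in electronic energy between the minima at the two ends of the path at B3LYP-D3(BJ)/def2-SVP in the gas phase that comes to -97.2 kcal/mol. The step has a reaction energy in electronic energy between the minima at the two ends of the path at ωB97M-V/def2-TZVP//B3LYP-D3(BJ)/def2-SVP in the gas phase that comes to -100.7 kcal/mol.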